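At the reactant end of the path, before any bond has started to change, two separate molecules are present, and the whole step runs `CC(=O)[C:9]#[N+:5][N-:3]C.FC(F)(F)[C:6]#[CH:2]>>CC(=O)[c:9]1[n:5][n:3](C)[c:6](C(F)(F)F)[cH:2]1`. As drawn, from left to right, this step is a 1,3-dipolar cycloaddition of a nitrile imine to an alkyne.

The nitrile imine `C[N-:3][N+:5]#[C:9]C(C)=O` is an open chain of three reacting atoms: C9, N5 and N3. C9 is joined to N5 by a triple bond, and N5 is joined to N3 by a single bond. As drawn, N5 carries a formal positive charge and N3 a formal negative charge. C9 bears an acetyl group, whose carbonyl carbon is bonded directly to C9, and N3 bears a methyl group. N5 bears no substituent. The alkyne `[CH:2]#[C:6]C(F)(F)F` brings the other two reacting atoms, C6 and C2, joined by a triple bond. C6 bears a trifluoromethyl group, and C2 bears one hydrogen.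

Which atoms meet can be read from the labels of the product `CC(=O)[c:9]1[cH:2][c:6](C(F)(F)F)[n:3](C)[n:5]1`, a pyrazole. C9 is bonded to C2, the alkyne carbon with the hydrogen, and N3 is bonded to C6, the alkyne carbon with the trifluoromethyl group. Two bonds form, C9-C2 and N3-C6, and no bond of the drawing breaks. C9-N5 is a triple bond in the reactant and a double bond in a Kekulé form of the product; C2-C6 likewise. The drawn structures give N5-N3 as a single bond at both ends of the path, and the formal charges on N5 and N3 are absent from the product. Around the ring of the product the atoms run C9, N5, N3, C6, C2 and back to C9. The methyl group on N3 and the trifluoromethyl group on C6 stand on neighbouring ring atoms, while the acetyl group on C9 has the hydrogen-bearing C2 as a ring neighbour. N5, with no substituent, lies between C9 and N3. At the saddle point the five reacting atoms form a ring.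

How far a bond has come means the share that it has made of its change in Wiberg bond order between the path's two ends; energies are electronic, at B3LYP-D3(BJ)/def2-SVP, in the gas phase, counted from the complex of the two partners. 6.8 kcal/mol is the barrier, -110.9 kcal/mol the reaction energy. The saddle point in numbers: C9-C2 2.31 Å (bond order 0.19) and N3-C6 2.51 Å (bond order 0.13). There the two forming bonds have come 12% of their way on the mean; in its class, 149 steps computed alike, the median is 15% and eight of ten lie between 13% and 17%: this step lies at the lower edge of that span, within a point of its end. These steps split at their median reaction energy, -107.9 kcal/mol: the more downhill half has its saddle points at a median of 14%, the other half at 16%: 2 points apart, the more downhill half the less far along, but step by step the tie is weak (a correlation of +0.44 between reaction energy and progress; under +0.50): in this class the two halves do not part clearly; this step is of the more downhill half. Its class beside two others computed alike, in the order of their median reaction energies; each gives that median and the median of how far the bonds have come at the saddle points: this step's class, 149 steps: -107.9 kcal/mol, 15%; a four-electron ring opening of a 2H-oxete, 209 steps: -27.6 kcal/mol, 48%; a four-electron ring opening of a 1-azetine, 284 steps: -6.2 kcal/mol, 46%. In this step's class the bonds have come within 2 points of the class's median in eight of ten or more of the steps: so much to allow for on a next step of the class.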